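`c1ccccc1[CH2:1][N:2]1[CH2:4][CH2:8][CH2:6][C@@H:7](/[CH:3]=C/c2ccccc2)[CH2:5]1`

Every bond of this molecule survives the step, the configuration at C7 stays as drawn, and a single drawing serves for start and end: `c1ccccc1[CH2:1][N:2]1[CH2:4][CH2:8][CH2:6][C@@H:7](/[CH:3]=C/c2ccccc2)[CH2:5]1`. The ring is a piperidine, and its path runs C7-C5-N2-C4-C8-C6 and back to C7; these atoms carry the motion. The step is a piperidine ring moving out of its chair. Substituents occupy N2 and C7, with the methylene C5 between them. The ring nitrogen N2 bears C1, the methylene of a benzyl group, and C7 bears C3, an alkene carbon of a styryl group, whose phenyl ring sits on the far alkene carbon. C4, C8 and C6 carry hydrogens alone. The structures and energies come from OrbMol v2, a neural network potential. The drawing fixes the connections and leaves the shape open. How do the substituents on N2 and C7 stand on the ring at the start? Is that chair the lower of the pair? What form does the ring reach at the end of the step, and how far does it pucker? Does the nitrogen change its geometry along the way? What price does the motion carry in energy, and does the free energy tell the same story? In the chair, C3 on C7 is axial and C1 on N2 is equatorial. Whether this chair is the lower of the two was not computed. The ring begins as a chair and finishes as a twist-boat. The total pucker of the ring goes from 0.57 Å in the chair to 0.58 Å in the transition structure and to 0.80 Å in the twist-boat. The angle sum at N2 is about 335° in the chair, 330° in the transition structure and about 335° in the twist-boat. The potential approximates ωB97M-V with def2-TZVPD. The energies below come from that same source and refer to the same points. Barriers count from the starting minimum, as gas-phase electronic energy, unless said otherwise. The forward passage carries a barrier of 10.8 kcal/mol in electronic energy and a barrier of 11.2 kcal/mol in free energy at 298 K, Grimme's treatment of low modes. The path started from one starting conformer. Counted from the start, the final form is 5.1 kcal/mol higher in electronic energy. In free energy at 298 K, the end minus the start is 4.9 kcal/mol. The twist-boat faces 5.7 kcal/mol in electronic energy for the reverse step. This is the first leg of a ring inversion; the way on to the other chair was not computed.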